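The groups next to the metal come first, and here is the whole step: `[RhH:5]<-1(<-[CH2:4]=[CH:3]1CONC(=O)C1=CC[C@@H](N)C1)(<-[P](C(C)C)(C(C)C)C(C)C)(<-[C-]#[O+])<-[C-:1]#[O+]>>[Rh:5](<-[C-]#[O+])(<-[C-:1]#[O+])(<-[P](C(C)C)(C(C)C)C(C)C)[C@H:3](CONC(C1C[C@@H](CC=1)N)=O)[CH3:4]` In the starting complex Rh5 bears triisopropylphosphine and two carbon monoxide ligands. Also on Rh5 sit the hydride H5 and the alkene C3-C4, held side-on, with C4 as its terminal carbon. The origin of the energies and structures is a neural network potential named OrbMol v2. C3 carries the long arm: a methylene, an oxygen, an amide nitrogen, then a carbonyl on a cyclopentene ring that bears an amino group. None of that arm touches the metal. The step is an insertion of an alkene into a rhodium-hydrogen bond that gives the branched alkyl. In the drawing C4-H5 forms while Rh5-H5 and Rh5-C4 break. At the finish C3 alone holds Rh5, and C4 has become a methyl group. This is a single step of the cycle, from a complex taken as formed.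

The drawing leaves some things open. Where does the alkene stand against the bond it must enter? How far has H5 travelled from Rh5 toward C4 at the top? Does C4 still hold the metal there, and does the carbonyl carbon C1 take any part?

The alkene starts turned across the bond from Rh5 to H5 and must line up on the way. Rh5-H5 is 1.55 Å at the outset and 1.62 Å at the top. At the top C4-H5 is 1.61 Å, at the finish 1.09 Å. Rh5-C4 is 2.27 Å at the top, and at the top Rh5-C3 is 2.15 Å. Read together, these atoms make a ring of Rh5, C3, C4 and H5 at the top. The angle C3-Rh5-H5 is 78° at the top, and the angle Rh5-H5-C4 is 89° at the top. At the top C3-C4 measures 1.42 Å; it is 1.38 Å at the outset and 1.53 Å at the finish. At the outset Rh5-C1 is 1.93 Å, at the top 1.98 Å.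

Now for the energies, and what stands behind them. OrbMol v2 imitates ωB97M-V/def2-TZVPD; a small network trained at that level on like steps corrected its electronic energies. Electronic energies include no zero-point energy, while a hydrogen moves in this step. Gas-phase electronic energy is meant, counted from the starting form. Reaching the top takes a 10.7 kcal/mol barrier. The path was followed from one initial conformer. The end lies 9.7 kcal/mol below the start. Undoing the step meets an activation barrier of 20.4 kcal/mol for the way back. One last note for the file: forms with the ligands rearranged were not computed.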